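`[H]/N=[CH:9]/[C:1](=C)C.O[OH:5]`

Which groups sit on the reacting atoms? The imine carbon C9 and the alkene carbon C1 are neighbours in one molecule, and O5 carries H5 in the other: `[H]/N=[CH:9]/[C:1](=C)C.O[OH:5]>>C=[CH:1]C.[H]/N=[CH:9]/[O:5]O`.

A class here gathers steps in which the same bonds change; in this step a carbon-hydrogen bond forms, a carbon-oxygen bond forms, a carbon-carbon bond breaks and a hydrogen-oxygen bond breaks; its fellow members are steps that start from two molecules, from a public data set, recomputed here. The class takes in which changing bonds share an atom and leaves out all else in a structure; in size the members go up to 10 non-hydrogen atoms.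

What are the two molecules? One is an unsaturated imine, a chain of nitrogen, C9, C1 and a methylene carbon. A double bond joins the nitrogen to C9, and another joins C1 to the methylene carbon. The nitrogen bears a hydrogen, C9 bears a hydrogen, and C1 bears a methyl group. The other molecule is hydrogen peroxide, in which O5 bears H5 and a hydroxyl group.

Which bonds change? C1-C9 breaks and O5-H5 breaks, while C1-H5 forms and C9-O5 forms. At the saddle point the reacting atoms C1, C9, O5 and H5 form a ring of four atoms.

What is new in the products? The new C1-H5 bond completes propene, with the former H5 on C1 where C9 stood. The new C9-O5 bond places a hydroperoxy group on the imine carbon C9.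

Both barriers are electronic energies in the gas phase, counted from the separated molecules, on geometries from B3LYP-D3(BJ)/def2-SVP.

This step's barrier reads 77.8 kcal/mol at M06-2X/def2-TZVP and 77.6 kcal/mol at ωB97M-V/def2-TZVP, a move by -0.2 kcal/mol. Eight of ten of the 69 steps of its class computed alike show a move between -1.3 kcal/mol and +0.2 kcal/mol, with a median of -0.3 kcal/mol: this step lies inside that span. In the median the class hardly moves, by -0.3 kcal/mol: what matters is the allowance; take the barrier at M06-2X/def2-TZVP of a next step computed alike and add the median of its class; the barrier at ωB97M-V/def2-TZVP should lie within 1.0 kcal/mol of that: of the steps counted, eight of ten or more bear that out. This step's own barriers, 77.8 kcal/mol at M06-2X/def2-TZVP and 77.6 kcal/mol at ωB97M-V/def2-TZVP, differ by 0.2 kcal/mol; adding the median gives 77.5 kcal/mol and leaves 0.1 kcal/mol: within the allowance. This step is itself among the 69 steps counted.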